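`C[CH2:1][OH:7].CC(=O)OC[C:3](C(F)F)=[O:9]`

Let us start with what is on the board. On the left we have a small alcohol: C1 carries a methyl group, the hydroxyl oxygen O7 with its hydrogen H7, and among its own hydrogens the one named H1. On the right stands a ketone: the carbonyl carbon C3, double-bonded to O9, carries a difluoromethyl group on one side and, on the other, a methylene group whose oxygen belongs to an acetate ester. Here is the reaction as drawn: `C[CH2:1][OH:7].CC(=O)OC[C:3](C(F)F)=[O:9]>>C[CH:1]=[O:7].CC(=O)OC[C@@H:3](C(F)F)[OH:9]`.

As drawn, from left to right, this step is an uncatalysed transfer of two hydrogens from an alcohol to a carbonyl group.

Reading the two sides against each other, H1 leaves C1 and ends on C3, and H7 leaves O7 and ends on O9. So H1-C1 and O7-H7 break, while H1-C3 and H7-O9 form. C1-O7 rises to a double bond, and C3-O9 drops to a single bond.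

So what do we want to know? How high is the barrier of this step? From where do we count it? How far does the number move when we change the level of theory, and how far when we change the surroundings of the molecules?

Unless something else is named, barriers are counted from the separated molecules and given in electronic energy, in the gas phase, at ωB97M-V/def2-TZVP//B3LYP-D3(BJ)/def2-SVP. The calculation gives this step a barrier of 25.3 kcal/mol in electronic energy above the separated molecules at ωB97M-V/def2-TZVP//B3LYP-D3(BJ)/def2-SVP in the gas phase.

There is a second place to start. The minimum at the reactant end of the path is the complex of the two partners. The same saddle point carries a barrier of 31.0 kcal/mol in electronic energy above the complex of the two partners at ωB97M-V/def2-TZVP//B3LYP-D3(BJ)/def2-SVP in the gas phase.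

How far apart do the two zeros lie at the level of the geometries themselves? Counted from the complex of the two partners the barrier in electronic energy at B3LYP-D3(BJ)/def2-SVP in the gas phase is 11.4 kcal/mol higher than counted from the separated molecules. The depth of the complex is no sharp number here: in a double-zeta basis close partners borrow each other's basis functions, and that lowers both the complex and the transition state by a few kcal/mol against the separated molecules.

Now we hold the geometries still and change only the level of the energy. Set side by side, the barrier in electronic energy above the separated molecules in the gas phase, always with the saddle point and the minima on both sides as optimised at B3LYP-D3(BJ)/def2-SVP, comes to 14.6 kcal/mol at B3LYP-D3(BJ)/def2-SVP, 25.1 kcal/mol at B3LYP/6-31G(d), 24.5 kcal/mol at ωB97X-D/6-311+G(d,p), 25.0 kcal/mol at ωB97X-D/def2-TZVP and 25.3 kcal/mol at ωB97M-V/def2-TZVP. Each of these can also be read against the geometry's own level. Going from B3LYP-D3(BJ)/def2-SVP to B3LYP/6-31G(d)//B3LYP-D3(BJ)/def2-SVP, in electronic energy in the gas phase, raises the barrier, counted from the separated molecules, by 10.5 kcal/mol. Likewise, going from B3LYP-D3(BJ)/def2-SVP to ωB97X-D/6-311+G(d,p)//B3LYP-D3(BJ)/def2-SVP, in electronic energy in the gas phase, raises the barrier, counted from the separated molecules, by 9.9 kcal/mol. In the same way, going from B3LYP-D3(BJ)/def2-SVP to ωB97X-D/def2-TZVP//B3LYP-D3(BJ)/def2-SVP, in electronic energy in the gas phase, raises the barrier, counted from the separated molecules, by 10.4 kcal/mol.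

Last, we surround the molecules with a continuum: two solvents, each under two models. For the polar nitrile, going from the gas phase to a conductor-like polarizable continuum model of acetonitrile at B3LYP-D3(BJ)/def2-SVP, in electronic energy, raises the barrier, counted from the separated molecules, by 3.6 kcal/mol, and going from the gas phase to the SMD (solvation model based on density) continuum model of acetonitrile at B3LYP-D3(BJ)/def2-SVP, in electronic energy, raises the barrier, counted from the separated molecules, by 3.1 kcal/mol. For the aromatic hydrocarbon, going from the gas phase to a conductor-like polarizable continuum model of toluene at B3LYP-D3(BJ)/def2-SVP, in electronic energy, raises the barrier, counted from the separated molecules, by 2.0 kcal/mol, and going from the gas phase to the SMD (solvation model based on density) continuum model of toluene at B3LYP-D3(BJ)/def2-SVP, in electronic energy, raises the barrier, counted from the separated molecules, by 1.9 kcal/mol.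

Where does the step lead? The path ends with a reaction energy that comes to -8.6 kcal/mol in electronic energy between the minima at the two ends of the path at ωB97M-V/def2-TZVP//B3LYP-D3(BJ)/def2-SVP in the gas phase. We also have a reaction energy that comes to -7.7 kcal/mol in electronic energy between the minima at the two ends of the path at B3LYP-D3(BJ)/def2-SVP in the gas phase.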